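Which bonds have to be made and broken in `FC(F)(F)c1ccc(/[CH:2]=[CH:3]\[CH2:6][N:5]=[N+:4]=[N-:8])cc1>>FC(F)(F)c1ccc([C@@H:2]([N:8]=[N+:4]=[N-:5])[CH:3]=[CH2:6])cc1`? N8-C2 has to form and N5-C6 has to break. The step drawn here, read from left to right, is a [3,3]-sigmatropic shift of an allylic azide (Winstein rearrangement). What do you have on the left? You have one molecule, an azide on a chain of three carbons. C6 is a methylene carbon, and it holds the azide through N5. C3 stands between C6 and C2, and the double bond of the chain joins C3 to C2, drawn cis. C2 carries a benzene ring, and that ring bears a trifluoromethyl group para to C2. Now read along the azide. N5 is the nitrogen bonded to carbon, N4 in the middle has the formal positive charge, and N8 at the outer end has the formal negative charge and no bond to carbon. Which atoms have to meet, then? You need N8, the outer nitrogen, and C2, the carbon that bears the ring. As N5-C6 breaks, C6-C3 rises to a double bond and C3-C2 drops to a single bond. What is new on the right? C2 now bears N8, C3, the ring and one hydrogen, four different groups, and it is drawn as a stereocentre of one configuration. C6 has become a terminal methylene carbon of a vinyl group. The azide is now held through N8, and N5 is its outer nitrogen, with the formal negative charge. Gas phase, electronic energies, barriers from the reactant at its lowest located minimum; the geometries come from B3LYP-D3(BJ)/def2-SVP. 26.7 kcal/mol at B3LYP-D3(BJ)/def2-SVP, 28.4 kcal/mol at ωB97M-V/def2-TZVP: this step's barrier moves by +1.7 kcal/mol between the two. Among the 71 steps of its class computed alike the median move is +2.5 kcal/mol; between +2.1 kcal/mol and +3.3 kcal/mol lie eight of ten: this step lies under the lower end of that span. Add the class's median to a barrier at B3LYP-D3(BJ)/def2-SVP: in eight of ten or more of these steps the sum lay within 0.8 kcal/mol of the barrier at ωB97M-V/def2-TZVP; on a next step of the class allow for as much. This step's own barriers, 26.7 kcal/mol at B3LYP-D3(BJ)/def2-SVP and 28.4 kcal/mol at ωB97M-V/def2-TZVP, differ by 1.7 kcal/mol; with the median added the sum reads 29.2 kcal/mol and misses by 0.8 kcal/mol: within the allowance; the allowance is the greater distance from the median to an end of the span, so a step past the end nearer the median may still lie within it. This step is one of the 71 steps counted.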